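Which bonds change, between which atoms, and what barrier does the calculation give for the step `Fc1ccc([C:2]#[N+:5][N-:4][CH:7]=[CH2:6])cc1>>Fc1ccc([C:2]2=[N:5][N:4]=[CH:7][CH2:6]2)cc1`?

As drawn, from left to right, this step is a 1,5-electrocyclisation of an N-vinyl nitrile imine.

One bond has to be made: C2-C6, between the carbon of the nitrile imine and the methylene end of the vinyl group. No bond has to be broken outright, and every other change between the two drawn structures is a change of bond order. C2-N5 is drawn as a triple bond on the left and as a double bond on the right. N4-C7 rises to a double bond. C7-C6 drops to a single bond.

The reactant is an open chain of five atoms in the sequence C2, N5, N4, C7, C6, with a benzene ring hanging on C2. That ring carries fluorine para to C2 and stands unchanged on both sides of the arrow. C2 bears no hydrogen and is triply bonded to N5, which carries the formal positive charge. N5 is singly bonded to N4, which carries the formal negative charge and also bears no hydrogen. N4 holds the vinyl group: C7 with one hydrogen, doubly bonded to C6 with two hydrogens. C2 and C6 are the two ends of the chain, so a bond between them closes a ring.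

The product is a five-membered ring with no formal charges, closed by the new C2-C6 bond, in which C6 is a methylene group between C2 and C7, and C7 keeps its one hydrogen.

Both barriers count from the reactant at its lowest located minimum, at B3LYP-D3(BJ)/def2-SVP in the gas phase, with geometries and harmonic frequencies of that level; in this class one molecule passes through the saddle point.

Added here is the change in zero-point energy, the energy that a molecule's vibrations keep even at absolute zero.

A correction of -0.6 kcal/mol leads from 17.0 kcal/mol in electronic energy to 16.4 kcal/mol with zero-point energy.

99 reactions counted for the class: a median correction of -0.7 kcal/mol, four in five between -0.8 kcal/mol and -0.5 kcal/mol.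

Among these reactions a correction of -0.7 kcal/mol brought the electronic barrier to the one with zero-point energy, within a margin of 0.2 kcal/mol, in at least four cases in five.

For this reaction the median correction gives 16.3 kcal/mol, the computed barrier 16.4 kcal/mol: a gap of 0.1 kcal/mol, inside the margin.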